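Start with the bonds, as a synthetic chemist reads them off the drawing: `CC(C)[C@@H:7]1[C:6](=O)[CH:4]=[C:3]1C(F)(F)F>>CC(C)/[CH:7]=[C:3](\C(F)(F)F)[CH:4]=[C:6]=O`. C6-C7 breaks. C6-C4 rises to a double bond, C3-C7 rises to a double bond, and C4-C3 drops to a single bond. C6 carries the carbonyl oxygen, C7 carries the isopropyl group, and the trifluoromethyl group stands on C3. The reactant has a ring of four atoms as drawn, and the product has an open chain.

As drawn, from left to right, this step is an electrocyclic ring opening of a cyclobutenone to a vinylketene.

Before anyone plans around this step, a few things stay open. How high is the climb? From which point is it counted? How far does the answer move with the method, and how far with the surroundings?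

A number needs its terms, and here they are: what follows is electronic energy at ωB97M-V/def2-TZVP on geometries from B3LYP-D3(BJ)/def2-SVP in the gas phase wherever nothing else is named, with each barrier counted from the reactant at its lowest located minimum. For this step, the calculation arrives at a 29.1 kcal/mol barrier in electronic energy above the reactant at its lowest located minimum at ωB97M-V/def2-TZVP//B3LYP-D3(BJ)/def2-SVP in the gas phase.

One molecule goes in, alone. Its path has a start of its own, and that start is a second place to count from. The same saddle point also carries a 29.1 kcal/mol barrier in electronic energy above the minimum at the reactant end of the path at ωB97M-V/def2-TZVP//B3LYP-D3(BJ)/def2-SVP in the gas phase.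

Now the method, which is the part a bench chemist tends to skip over. What happens when only the energy treatment is swapped? Keeping the structures of the saddle point and of the minima on both sides as B3LYP-D3(BJ)/def2-SVP gave them, the barrier in electronic energy above the reactant at its lowest located minimum in the gas phase is 25.9 kcal/mol at B3LYP-D3(BJ)/def2-SVP, 27.1 kcal/mol at PBE0-D3(BJ)/def2-TZVP, 30.0 kcal/mol at ωB97X-D/6-311+G(d,p) and 29.1 kcal/mol at ωB97M-V/def2-TZVP.

How far does each of two of these sit from the treatment that supplied the geometries? Going from B3LYP-D3(BJ)/def2-SVP to PBE0-D3(BJ)/def2-TZVP//B3LYP-D3(BJ)/def2-SVP, in electronic energy in the gas phase, raises the barrier, counted from the reactant at its lowest located minimum, by 1.2 kcal/mol. Likewise, going from B3LYP-D3(BJ)/def2-SVP to ωB97X-D/6-311+G(d,p)//B3LYP-D3(BJ)/def2-SVP, in electronic energy in the gas phase, raises the barrier, counted from the reactant at its lowest located minimum, by 4.1 kcal/mol.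

Last come the surroundings. What does a continuum around the molecule do to the count? Going from the gas phase to a conductor-like polarizable continuum model of acetonitrile at B3LYP-D3(BJ)/def2-SVP, in electronic energy, raises the barrier, counted from the reactant at its lowest located minimum, by 1.2 kcal/mol. Alongside it, going from the gas phase to the SMD (solvation model based on density) continuum model of acetonitrile at B3LYP-D3(BJ)/def2-SVP, in electronic energy, raises the barrier, counted from the reactant at its lowest located minimum, by 1.4 kcal/mol.

The second solvent gets the same two treatments. Going from the gas phase to a conductor-like polarizable continuum model of toluene at B3LYP-D3(BJ)/def2-SVP, in electronic energy, moves the barrier, counted from the reactant at its lowest located minimum, by 0.7 kcal/mol, which counts as about the same. In the same way, going from the gas phase to the SMD (solvation model based on density) continuum model of toluene at B3LYP-D3(BJ)/def2-SVP, in electronic energy, moves the barrier, counted from the reactant at its lowest located minimum, by 0.8 kcal/mol, which counts as about the same.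

Where does all this lead? The path ends at the vinylketene `CC(C)/C=C(/C=C=O)C(F)(F)F`. The step has a reaction energy in electronic energy between the minima at the two ends of the path at ωB97M-V/def2-TZVP//B3LYP-D3(BJ)/def2-SVP in the gas phase that comes to -0.8 kcal/mol. It also has a reaction energy in electronic energy between the minima at the two ends of the path at B3LYP-D3(BJ)/def2-SVP in the gas phase that comes to -2.7 kcal/mol.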